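`FC(F)C1(C(F)F)CC[C:2](=[O+:7][O-:6])[CH2:3]C1`

H3-O6 has to be made and H3-C3 has to be broken in the step drawn as `FC(F)C1(C(F)F)CC[C:2](=[O+:7][O-:6])[CH2:3]C1>>FC(F)C1(C(F)F)CC[C:2]([O:7][OH:6])=[CH:3]C1`. As drawn, from left to right, this step is a 1,4-shift of a hydrogen from the syn alkyl group of a carbonyl oxide to its end oxygen. The reactant, `[O-:6][O+:7]=[C:2]1CCC(C(F)F)(C(F)F)C[CH2:3]1`, is a six-membered carbocycle whose ring carbon C2 carries the carbonyl oxide unit: C2 is doubly bonded to O7, which bears a formal positive charge, and O7 is singly bonded to the terminal oxygen O6, which bears a formal negative charge. Within the ring, C2 has two neighbours, the methylene carbon C3 and an unlabelled methylene carbon. C3 holds H3 and a second hydrogen, and its other ring neighbour is a further methylene carbon, attached to the quaternary ring carbon opposite C2. That quaternary carbon carries two difluoromethyl groups. With the transfer of H3 from C3 to O6, C3-C2 rises to a double bond and C2-O7 drops to a single bond. The product, `[OH:6][O:7][C:2]1=[CH:3]CC(C(F)F)(C(F)F)CC1`, is an uncharged vinyl hydroperoxide: C2 now bears the new hydroperoxide group, O7, O6 and H3 in a chain, and C3 bears one hydrogen. Gas phase, electronic energies, barriers from the reactant at its lowest located minimum; the geometries come from B3LYP-D3(BJ)/def2-SVP. The barrier of this step: 16.5 kcal/mol at B3LYP/def2-SVP; 16.3 kcal/mol at B3LYP-D3(BJ)/def2-SVP; the move, -0.2 kcal/mol. Computed alike, 63 steps of its class show a median move of +0.2 kcal/mol; eight of ten moves range from -0.4 kcal/mol to +1.9 kcal/mol: this step lies inside that span. Little comes from the class's median move, +0.2 kcal/mol, so look to the allowance; for a next step of this class computed alike, add the class's median to its barrier at B3LYP/def2-SVP and allow 1.7 kcal/mol either way for the barrier at B3LYP-D3(BJ)/def2-SVP: of the steps counted, eight of ten or more bear that out. By themselves this step's two barriers differ by 0.2 kcal/mol; the sum with the median, 16.7 kcal/mol, is 0.4 kcal/mol off, within the allowance; on this step the median added makes the miss larger, not smaller. The 63 steps counted do not include this step.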